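The reaction under discussion, `CC[C@@H]1[C@@H](C(=O)OC)[C@H:1]2[CH:7]=[N:5][C@:4]1(C)[N:3]=[N:6]2>>CC[C@@H]1[C@@H](C(=O)OC)[CH:1]=[CH:7][N:5]=[C:4]1C.[N:6]#[N:3]`, starts from a bridged bicycle whose substituents can be read directly from the drawing. C4 is a bridgehead that carries a methyl group, and the ring carbon next to it carries an ethyl group. C1, the other bridgehead, carries a hydrogen, and the ring carbon next to it carries the methyl ester group. Three bridges of two atoms each link C1 to C4: the two substituted carbons, the pair C7 and N5, and the pair N3 and N6. N3 and N6 are joined by a double bond, and so are C7 and N5.

The products can be reached from these connections alone. Molecular nitrogen contains N3 and N6 and nothing else, so both carbon-nitrogen bonds that hold this pair in the bicycle must go: C4-N3 breaks and N6-C1 breaks. N3-N6 then becomes the triple bond of the departing molecule. Each bridgehead has lost a bond to nitrogen and needs a new bond in its place. At C4 the new bond goes to the neighbouring N5: C4-N5 rises to a double bond. C7-N5 drops to a single bond. C1-C7 rises to a double bond. C1, C7, N5, C4, N3 and N6 are the members of one six-membered ring as drawn. The carbons bearing the ethyl and ester groups keep all their bonds, and they remain in the six-membered ring of the organic product, `CC[C@H]1C(C)=NC=C[C@@H]1C(=O)OC`.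

How high is the barrier to this loss of nitrogen?

No structure was relaxed in a solvent: each number there rests on single points at the gas-phase geometries and is set against the gas phase; energies are electronic, at B3LYP-D3(BJ)/def2-SVP, the barrier counted from the minimum at the reactant end of the path; 0.5 kcal/mol or less counts as about the same. The calculation finds a barrier of 6.7 kcal/mol in the gas phase for the loss of nitrogen from the bicycle. In the conductor-like model acetonitrile raises the barrier by 1.8 kcal/mol and toluene raises it by 1.0 kcal/mol. In SMD acetonitrile raises the barrier by 2.2 kcal/mol and toluene raises it by 1.0 kcal/mol. Which of the two continuum models is used, the conductor-like one or SMD, moves the barrier by no more than 0.5 kcal/mol for either solvent. The ethyl and ester groups stand on carbons that lie outside the list of changing bonds. Charges are IAO charges. The labelled atoms are the bridgeheads C1 and C4, the bridge atoms C7 and N5, and the nitrogens N3 and N6; at them C4-N3 and N6-C1 break, C4-N5 and C1-C7 rise to double bonds, C7-N5 drops to a single bond, and N3-N6 becomes a triple bond. The labelled atoms bear about as much charge, whatever its sign, at the transition state as at the reactant end of the path. In every 100 steps computed alike whose labelled atoms bear about as much charge, signs aside, at the transition state, acetonitrile in the conductor-like model lowers the barrier in 47, raises it in 18 and leaves it about the same in 35: this step belongs to the 18 with the higher barrier; in SMD acetonitrile raises this step's barrier.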